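In `CO/[C:6](=[N:9]\C)[N-:3][N+:7]#[C:5]C1CCC1>>CO[c:6]1[n:9](C)[c:5](C2CCC2)[n:7][n:3]1` one new bond has to be made, C5-N9, and no bond has to be broken. The step drawn here, read from left to right, is a ring closure of an N-imidoyl nitrile imine to a 4H-1,2,4-triazole. The left-hand structure is an open chain with a cyclobutyl ring at one end. C5 carries that ring and is drawn with a triple bond to N7, which bears a formal positive charge. N7 is joined to N3, which bears a formal negative charge. N3 is attached to C6 by a single bond. C6 carries the methoxy group and is drawn with a double bond to N9, whose other substituent is a methyl group. The atoms C5, N7, N3, C6 and N9 make up a chain of five, and the new bond joins its two ends, so a five-membered ring closes. In the ring as drawn, C5 keeps the cyclobutyl ring, C6 the methoxy group and N9 the methyl group, and the formal charges are gone. All five ring atoms come from the chain, and no atom enters or leaves. Besides the new bond, three bonds of the chain are to be watched: C5-N7, N3-C6 and C6-N9. N3-C6 gains double-bond character and C6-N9 drops to a single bond. C5-N7 is a triple bond on the left and a ring bond on the right.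

The setting, unless another is named: electronic energy, B3LYP-D3(BJ)/def2-SVP, the gas phase, with a barrier measured from the minimum at the reactant end of the path. By bond order is meant the Wiberg bond order in the IAO basis, by charge the IAO charge. Where does the transition state lie? The transition state lies at 15% of the stretch of the path in which the bonds change. The atoms to look at are C5 and N9. 15% into the stretch of the path in which the bonds change, the electronic energy at B3LYP-D3(BJ)/def2-SVP in the gas phase stands at 5.5 kcal/mol above the minimum at the reactant end of the path; C5-N9 is 2.47 Å long (bond order 0.17). How high is the barrier? The calculation gives a barrier of 5.5 kcal/mol in electronic energy above the minimum at the reactant end of the path at B3LYP-D3(BJ)/def2-SVP in the gas phase, beside a barrier of 4.3 kcal/mol in electronic energy above the minimum at the reactant end of the path at ωB97M-V/def2-TZVP//B3LYP-D3(BJ)/def2-SVP in the gas phase. How far has the bond change come at the transition state? Judged by how far the bond change has come at the transition state, 11% (under 40% early, over 60% late), the transition state is early; the per cent of the stretch says where it lies on the way, which is another measure. Along the path the bonds change in one stage. At what place on the path has C5-N9 made half of its change? C5-N9 has made half of its change by 55% of the stretch of the path in which the bonds change. The pair C5 and N9 is the one to look at again, past the transition state. 73% into the stretch of the path in which the bonds change, the electronic energy at B3LYP-D3(BJ)/def2-SVP in the gas phase stands at 15.5 kcal/mol below the minimum at the reactant end of the path; C5-N9 is 1.75 Å long (bond order 0.86). At 73% of that stretch the path is not yet at its end: the energy there lies 37.1 kcal/mol above the minimum at the product end of the path. The step has a -52.6 kcal/mol reaction energy in electronic energy between the minima at the two ends of the path at B3LYP-D3(BJ)/def2-SVP in the gas phase.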